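I begin with what the forecaster could see: the structures and the bonds that change. What it could not see was any number from the calculation. So I start where it started, with the drawing.

`C[C@@:2](Oc1ccccc1)([N@H+:4](Cc1ccc(OC(F)(F)F)cc1OCC1CC1)[C@@H]1COc2nc([N+](=O)[O-])cn2C1)[O-:8].[O:7]=[c:11]1[nH:3]cccc1>>c1(OC(F)(F)F)ccc(C[N:4]([C@:2](Oc2ccccc2)(C)[OH:8])[C@@H]2COc3n(C2)cc(n3)[N+]([O-])=O)c(OCC2CC2)c1.[OH:7][c:11]1[n:3]cccc1`

I read the left side. C2 carries a methyl group, a phenoxy oxygen, O8 and N4. O8 bears a negative formal charge. N4 bears a positive one, and it holds H4, a substituted benzyl group and a ring carbon of a bicyclic nitro heterocycle. The partner is the pyridone, a six-membered ring. Its N3 holds H3, and its C11 carries O7.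

Now the right side. C2 keeps all four groups. O8 bears the former H3, N4 is neutral, and the former H4 sits on O7. N3 has no hydrogen. So two bonds form, O8-H3 and H4-O7, and two break, N4-H4 and N3-H3. I commit to that reading.

In kind, the step is a proton relay via 2-pyridone that turns a zwitterionic tetrahedral adduct into the neutral form.

Next, the forecaster's reasoning. The forecaster thought separated charges on nearby atoms should be very unfavourable in the gas phase. The forecaster reasoned that only light atoms should move and that charge annihilation should drive them. It thought the loss of zero-point energy in the stretching modes at the saddle point should bring the free-energy barrier down further. It concluded with one figure for the barrier.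

Then the two new bonds. The forecaster reasoned that the alkoxide at O8 should be strongly basic. It expected H3 to sit almost wholly on O8 at the saddle. It argued that O7 should gain basicity once the ring had lost H3. It thought H4 on the ammonium centre should be acidic. It pictured H4 in flight at the transition state with a partial bond to O7. It concluded with one length for each new bond.

Now I turn to the calculation.

OrbMol v2 (a neural network potential) yielded the coordinates and energies. For all that comes now, counting starts at the path's first minimum, in gas-phase free energy (Grimme's treatment of low modes, 1 atm and 298 K); at the reactant end the molecules form a single complex.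

How high is the climb? The computation yields a 1.8 kcal/mol barrier. The blind forecast of 4.0 kcal/mol for the barrier proved 2.2 kcal/mol too high. The start is one located arrangement of the partners, in one conformer, which need not be the lowest.

Now the bonds. Here the Wiberg bond orders stem from GFN2-xTB. The bonds to hydrogen that form show a bond order of 0.51 for O8-H3 in the transition structure and a bond order of 0.15 for H4-O7. The bonds to hydrogen that break show a bond order of 0.73 for N4-H4 and a bond order of 0.36 for N3-H3. I set the heavy-atom bonds beside them: a bond order of 1.13 for C2-O8, a bond order of 0.81 for N4-C2 and a bond order of 1.40 for O7-C11.

Then the lengths. In the reactant I read N4-H4 measuring 1.04 Å at the path's reactant end and N3-H3 measuring 1.05 Å at the reactant end of the path. The transition state has N4-H4 at 1.08 Å in the transition state and N3-H3 measuring 1.35 Å at the saddle point.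

I take O8-H3 next. The product has an O8-H3 length of 0.99 Å at the end of the path. The optimised saddle structure has an O8-H3 length of 1.15 Å at the saddle point. The forecast of 1.07 Å for O8-H3 came out 0.08 Å too short.

One bond remains: H4-O7. The product has H4-O7 at 0.99 Å at the product end. The saddle structure has H4-O7 at 1.56 Å at the saddle. The forecast of 1.35 Å for H4-O7 was 0.21 Å too short. The potential was trained to match ωB97M-V in def2-TZVPD. A shift fitted to DFT on related steps lowered the energy of the saddle point by three tenths of a kcal/mol.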